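Two bonds have to be made in `Cl/[CH:6]=[CH:9]/[CH:5]=[CH2:2].c1cc(C[CH:3]=[O:1])co1>>Cl[C@@H:6]1[CH:9]=[CH:5][CH2:2][O:1][C@@H:3]1Cc1ccoc1`: C6-C3 and C2-O1. In the same step C3-O1 drops to a single bond, C6-C9 drops to a single bond, C5-C2 drops to a single bond, and C9-C5 rises to a double bond. C6 carries the chlorine, and C3 carries the methylene group that links it to the furan ring. The product is a six-membered ring that contains O1. As drawn, from left to right, this step is a hetero-Diels-Alder reaction of a diene with a heterodienophile.

The saddle point and the minima on both sides were optimised at B3LYP-D3(BJ)/def2-SVP, and every other level discussed here is a single point on those geometries. At that saddle point the reacting atoms form a ring of six atoms, and the shape is endo. Two questions are open. How high is the barrier at each level, and how far does each value stand from the one at the geometry's own level?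

Unless something else is named, an energy here is an electronic energy at B3LYP-D3(BJ)/def2-SVP in the gas phase and a barrier is counted from the separated molecules. The reference value for this step is an 18.0 kcal/mol barrier at B3LYP-D3(BJ)/def2-SVP in the gas phase, in electronic energy, above the separated molecules. The first single point returns a 29.9 kcal/mol barrier at B3LYP/6-31G(d)//B3LYP-D3(BJ)/def2-SVP in the gas phase, in electronic energy, above the separated molecules. The next two single points share one functional and differ in basis set. One of them returns a 16.7 kcal/mol barrier at PBE0-D3(BJ)/def2-SVP//B3LYP-D3(BJ)/def2-SVP in the gas phase, in electronic energy, above the separated molecules. The other returns a 20.5 kcal/mol barrier at PBE0-D3(BJ)/def2-TZVP//B3LYP-D3(BJ)/def2-SVP in the gas phase, in electronic energy, above the separated molecules. The last two keep that second basis set, each with another functional. They return a 24.8 kcal/mol barrier at M06-2X/def2-TZVP//B3LYP-D3(BJ)/def2-SVP in the gas phase, in electronic energy, above the separated molecules and a 26.6 kcal/mol barrier at ωB97X-D/def2-TZVP//B3LYP-D3(BJ)/def2-SVP in the gas phase, in electronic energy, above the separated molecules.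

The reaction energy comes next, in the same order of levels. The calculation assigns the step a -28.4 kcal/mol reaction energy at B3LYP-D3(BJ)/def2-SVP in the gas phase, in electronic energy, between the separate, relaxed molecules of the two sides. Beside it stands a -19.7 kcal/mol reaction energy at B3LYP/6-31G(d)//B3LYP-D3(BJ)/def2-SVP in the gas phase, in electronic energy, between the separate, relaxed molecules of the two sides. The pair sharing one functional gives a -36.1 kcal/mol reaction energy at PBE0-D3(BJ)/def2-SVP//B3LYP-D3(BJ)/def2-SVP in the gas phase, in electronic energy, between the separate, relaxed molecules of the two sides and a -30.6 kcal/mol reaction energy at PBE0-D3(BJ)/def2-TZVP//B3LYP-D3(BJ)/def2-SVP in the gas phase, in electronic energy, between the separate, relaxed molecules of the two sides. The remaining two levels give a -28.8 kcal/mol reaction energy at M06-2X/def2-TZVP//B3LYP-D3(BJ)/def2-SVP in the gas phase, in electronic energy, between the separate, relaxed molecules of the two sides and a -26.7 kcal/mol reaction energy at ωB97X-D/def2-TZVP//B3LYP-D3(BJ)/def2-SVP in the gas phase, in electronic energy, between the separate, relaxed molecules of the two sides.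

What separates each barrier from the reference value? For the first single point, going from B3LYP-D3(BJ)/def2-SVP to B3LYP/6-31G(d)//B3LYP-D3(BJ)/def2-SVP, in electronic energy in the gas phase, raises the barrier, counted from the separated molecules, by 11.9 kcal/mol. Within the pair, going from B3LYP-D3(BJ)/def2-SVP to PBE0-D3(BJ)/def2-SVP//B3LYP-D3(BJ)/def2-SVP, in electronic energy in the gas phase, lowers the barrier, counted from the separated molecules, by 1.3 kcal/mol. For its second member, going from B3LYP-D3(BJ)/def2-SVP to PBE0-D3(BJ)/def2-TZVP//B3LYP-D3(BJ)/def2-SVP, in electronic energy in the gas phase, raises the barrier, counted from the separated molecules, by 2.5 kcal/mol. Of the remaining two levels, going from B3LYP-D3(BJ)/def2-SVP to M06-2X/def2-TZVP//B3LYP-D3(BJ)/def2-SVP, in electronic energy in the gas phase, raises the barrier, counted from the separated molecules, by 6.8 kcal/mol. Finally, going from B3LYP-D3(BJ)/def2-SVP to ωB97X-D/def2-TZVP//B3LYP-D3(BJ)/def2-SVP, in electronic energy in the gas phase, raises the barrier, counted from the separated molecules, by 8.6 kcal/mol.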